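Which bonds have to be made and broken between the labelled atoms in `C[Si](C)(C)C/[N:7]=[C:6](\C)[N:8]=[N+:3]=[N-:2]>>C[Si](C)(C)C[n:7]1[c:6](C)[n:8][n:3][n:2]1`, and what barrier does this step carry?

As drawn, from left to right, this step is an azide-tetrazole ring closure.

The one bond that has to be made is N7-N2. Nothing has to be broken outright: N7-C6, C6-N8, N8-N3 and N3-N2 remain bonds and change in order. The reactant is an open chain with no ring. N7 carries the trimethylsilylmethyl group, a methylene carbon joined to a silicon atom that bears three methyl groups, and N7 is joined to C6 by a double bond. C6 carries a methyl group and is joined to N8 by a single bond. N8 opens the azide chain of three nitrogen atoms, N8, N3 and N2. N3 bears a formal positive charge, and N2, the terminal atom of the chain, bears a formal negative charge and has N3 as its one neighbour. N7 and N2 are therefore the two ends of a chain of five atoms: N7, C6, N8, N3 and N2. The methyl group on C6 and the whole trimethylsilylmethyl group lie outside this chain and are drawn unchanged on both sides.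

N7-N2 forms and closes a five-membered ring of four nitrogen atoms and one carbon atom. N7-C6 and N8-N3 drop to single bonds, and C6-N8 rises to a double bond. N7 now bears C6, N2 and the trimethylsilylmethyl group, and the product carries no formal charges.

Electronic energies in the gas phase, barriers from the reactant at its lowest located minimum; both levels on geometries from B3LYP-D3(BJ)/def2-SVP.

+0.4 kcal/mol: by so much this step's barrier moves from B3LYP-D3(BJ)/def2-SVP, 13.4 kcal/mol, to B3LYP-D3(BJ)/def2-TZVP, 13.8 kcal/mol.

Among the 355 steps of its class computed alike the median move is -0.1 kcal/mol; between -0.5 kcal/mol and +0.7 kcal/mol lie eight of ten: this step lies inside that span.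

Between B3LYP-D3(BJ)/def2-SVP and B3LYP-D3(BJ)/def2-TZVP the class's median move is small, -0.1 kcal/mol: on a next step of this class computed alike it is the allowance that counts: 0.8 kcal/mol around the barrier at B3LYP-D3(BJ)/def2-SVP with the median added, as in eight of ten or more of these steps.

Held against this step: the sum, 13.3 kcal/mol, lies 0.5 kcal/mol from the barrier at B3LYP-D3(BJ)/def2-TZVP, 13.8 kcal/mol: inside the allowance.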